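`C[CH:6]=[N+:5]=[N-:1].C/[CH:7]=[N:4]/c1ccc(F)cc1`

C6-C7 and N1-N4 are the two bonds that have to be made in `C[CH:6]=[N+:5]=[N-:1].C/[CH:7]=[N:4]/c1ccc(F)cc1>>C[C@H:6]1[N:5]=[N:1][N:4](c2ccc(F)cc2)[C@H:7]1C`. No bond between two atoms is lost outright in the drawing.

The step drawn here, read from left to right, is a 1,3-dipolar cycloaddition of a diazo compound to an imine.

What does each molecule bring? One reactant, `C[CH:6]=[N+:5]=[N-:1]`, is diazoethane. Its C6 carries a methyl group and one hydrogen and is double-bonded to N5, which bears a formal positive charge. N5 is double-bonded in turn to the terminal N1, which bears a formal negative charge. The other reactant, `C/[CH:7]=[N:4]/c1ccc(F)cc1`, is an imine. Its C7 carries a methyl group and one hydrogen and is double-bonded to N4, and N4 carries a phenyl ring with fluorine para to it.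

What stands on the product side? The product, `C[C@H:6]1[N:5]=[N:1][N:4](c2ccc(F)cc2)[C@H:7]1C`, is a triazoline, a ring of five atoms with no formal charges, running C6, N5, N1, N4, C7. In this ring a double bond joins N5 and N1.

What becomes of the old carbon-nitrogen double bonds? C6-N5 drops to a single bond, and C7-N4 drops to a single bond.

What do the reacting atoms look like in the product? C6 and C7 are stereocentres as drawn, and N4 is a ring nitrogen with three single bonds.

The energies are electronic, in the gas phase; both levels are run on one set of geometries, from B3LYP-D3(BJ)/def2-SVP; each reaction energy is taken between the separate, relaxed molecules of the two sides.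

This step's reaction energy reads -27.5 kcal/mol at B3LYP-D3(BJ)/def2-SVP and -21.1 kcal/mol at B3LYP-D3(BJ)/def2-TZVP; the shift is +6.4 kcal/mol.

In this class, with 68 steps counted, the shift has a median of +6.8 kcal/mol, eight of ten from +5.6 kcal/mol to +8.4 kcal/mol; this step is among those counted and lies inside that span.

As to a further step of the class, the reaction energy at B3LYP-D3(BJ)/def2-TZVP is estimated as the one at B3LYP-D3(BJ)/def2-SVP plus 6.8 kcal/mol, with a margin of 1.6 kcal/mol, that span's farthest reach from its median; that margin is on the change of level alone.

Worked on this step, -27.5 kcal/mol plus 6.8 kcal/mol makes -20.7 kcal/mol; the calculation at B3LYP-D3(BJ)/def2-TZVP has -21.1 kcal/mol, 0.4 kcal/mol away, inside the margin. With the geometries unchanged, a better level, ωB97M-V/def2-TZVP, gives this step a reaction energy of -29.5 kcal/mol.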